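Three bonds change places in `C[C@H](CO[CH3:9])[CH:4]=[O:5]>>C[C@@H]1CO[CH2:9][C@@H:4]1[OH:5]`. The starting material is an open-chain aldehyde with a methyl ether at the other end of the chain; the product is a five-membered cyclic ether carrying a hydroxyl group next to a methyl-bearing carbon. C9-C4 forms, O5-H9 forms, C9-H9 breaks, and the carbonyl bond drops to a single bond.

Bond by bond, the Wiberg order (IAO basis, at B3LYP-D3(BJ)/def2-SVP) at the reactant end of the path, then at the transition state, then at the product end: C9-C4 0.00, 0.43, 0.98; O5-H9 0.00, 0.23, 0.87; C9-H9 0.95, 0.27, 0.00; C4-O5 1.93, 1.15, 0.97.

C9-H9 is one of the carbon-hydrogen bonds of the ether methyl group, and O5-H9 is the bond of the new hydroxyl group. In the calculation, of the bonds that form or break, C9-H9, which breaks, has come furthest at the transition state, 72% of its change in bond order, and O5-H9, which forms, least, 27%.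

The IAO charges on the named atoms, at B3LYP-D3(BJ)/def2-SVP, in e, again at the reactant end of the path, the transition state and the product end: C9 -0.17, -0.21, -0.05; H9 0.12, 0.37, 0.34; O5 -0.38, -0.64, -0.54; C4 0.26, 0.21, 0.09.

O5 is the aldehyde oxygen, bonded to C4 alone in the starting material. The computed charges show that on the way to the transition state O5 has become more negative by 0.26 e: the largest such shift among the named atoms. H9 is the hydrogen that starts on the methyl carbon beside the ether oxygen and ends on the hydroxyl oxygen. For this atom, on the way to the transition state H9 has become more positive by 0.25 e: the largest such shift among the named atoms. Signs left aside, there is more charge on the named atoms at the transition state than at the reactant end of the path or at the product end. Added up over the changing bonds that end at one atom, the Wiberg orders at the reactant end of the path, at the transition state and at the product end come to: O5 (O5-H9 and C4-O5): 1.93, 1.38, 1.84, lowest at the transition state; H9 (O5-H9 and C9-H9): 0.95, 0.50, 0.87, lowest at the transition state.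

The reacting atoms C9, H9, O5 and C4 form a ring of four at the transition state, and for this ring closure the calculation gives a 76.5 kcal/mol barrier in electronic energy above the minimum at the reactant end of the path at ωB97M-V/def2-TZVP//B3LYP-D3(BJ)/def2-SVP in the gas phase.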